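`c1ccc([C:4]#[N+:2][CH2-:9])cc1.FC(F)(F)[CH:3]=[CH2:6]`

We have two bonds to make, C4-C3 and C9-C6, and the double bond C3-C6 drops to a single bond while the triple bond C4-N2 drops to a double bond, so let us put the whole thing on the board: `c1ccc([C:4]#[N+:2][CH2-:9])cc1.FC(F)(F)[CH:3]=[CH2:6]>>FC(F)(F)[C@@H:3]1[C:4](c2ccccc2)=[N:2][CH2:9][CH2:6]1`. Take the left side slowly. In `[CH2-:9][N+:2]#[C:4]c1ccccc1` the phenyl ring stands on C4, and N2 sits between C4 and the methylene end C9. We draw a plus on N2 and a minus on C9. Its partner, `[CH2:6]=[CH:3]C(F)(F)F`, carries the trifluoromethyl group on C3, and C6 is the methylene end of the double bond.

Now the right side, `FC(F)(F)[C@H:3]1[CH2:6][CH2:9][N:2]=[C:4]1c1ccccc1`, which holds a five-membered ring. Walking round that ring, we pass C3, C4, N2, C9 and C6, and then we are back at C3. C4 is joined to C3, so the carbon with the phenyl ring ends up next to the carbon with the trifluoromethyl group. C9 is joined to C6, so the two methylene ends become neighbours.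

The step drawn here, read from left to right, is a 1,3-dipolar cycloaddition of a nitrile ylide to an alkene.

Before we put any numbers up, we agree on how to read them. For all that comes, unless something else is named, barriers are counted from the complex of the two partners and given in electronic energy, in the gas phase, at B3LYP-D3(BJ)/def2-SVP. In the same way, charges are IAO charges and bond orders are Wiberg bond orders in the IAO basis.

Where does the transition state lie? The transition state is reached at 29% of the stretch of the path in which the bonds change.

On the board we mark C4-C3 and C9-C6 at that point. Once 29% of the stretch of the path in which the bonds change lies behind, the electronic energy at B3LYP-D3(BJ)/def2-SVP in the gas phase has come to 2.8 kcal/mol above the complex of the two partners; C4-C3 measures 2.52 Å (bond order 0.20), C9-C6 measures 2.42 Å (0.25).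

How high is the barrier? The calculation finds a barrier of 2.8 kcal/mol in electronic energy above the complex of the two partners at B3LYP-D3(BJ)/def2-SVP in the gas phase. Beside it stands a barrier of 4.2 kcal/mol in electronic energy above the complex of the two partners at ωB97M-V/def2-TZVP//B3LYP-D3(BJ)/def2-SVP in the gas phase.

How far have the bond changes come at the transition state? Judged by how far the bond changes have come at the transition state, 20% on average (under 40% early, over 60% late), the transition state is early; the per cent of the stretch says where it lies on the way, which is another measure.

The path has a single stage.

We walk on along the path, with our eyes still on the pairs C4 and C3, C9 and C6. Once 76% of the stretch of the path in which the bonds change lies behind, the electronic energy at B3LYP-D3(BJ)/def2-SVP in the gas phase has come to 29.6 kcal/mol below the complex of the two partners; C4-C3 measures 2.09 Å (bond order 0.72), C9-C6 measures 1.66 Å (0.92).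

The path goes on beyond the point at 76% of that stretch: the energy there is still 39.9 kcal/mol above the minimum at the product end of the path. For the whole step the calculation gives a reaction energy of -69.5 kcal/mol in electronic energy between the minima at the two ends of the path at B3LYP-D3(BJ)/def2-SVP in the gas phase. For steps of this kind the more reliable ωB97M-V/def2-TZVP puts the reaction energy about 8 kcal/mol lower than B3LYP-D3(BJ)/def2-SVP does, which would make it about -78 kcal/mol for this step.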